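What did the forecaster think on first seeing the structures? What it saw was this: `CCc1cccc(-[n:3]2[n:8][n:5][c:7](C)[n:9]2)c1>>CCc1cccc([N-:3][N+:9]#[C:7]C)c1.[N:8]#[N:5]`. As drawn, from left to right, this step is a loss of dinitrogen from a 2-substituted tetrazole to a nitrile imine. Read from the left, the drawing has a five-membered ring of four nitrogens and one carbon. C7 carries a methyl group and N3 carries an aryl ring, and that aryl ring has an ethyl group meta to N3. Two ring bonds break, C7-N5 and N3-N8. N8 and N5 leave as dinitrogen, while N9 stays between N3 and C7. The right-hand side draws C7-N9 as a triple bond, with a negative charge on N3 and a positive charge on N9.

What has to be known about the cost? The forecaster reasoned that the step would give up the stabilisation of the ring and build a high-energy dipole. It argued that the enthalpy would climb steeply. It thought the gas set free would help the free energy only somewhat. The forecaster judged that neither the aryl group nor the methyl group would be strongly activating. From these costs the forecaster inferred a figure for the barrier.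

Where on the path should the transition state lie? The forecaster reasoned that the products would lie above the reactant in enthalpy. It pictured the ring largely unravelling before the new triple bond of dinitrogen was paid for. It concluded that the transition state should be late.

And which ring bond should give way the more? The forecaster mistook C7-N5 for the weaker of the two ring bonds, though a nitrogen-nitrogen bond is generally weaker than a comparable carbon-nitrogen bond. On that premise it expected C7-N5 to stand stretched beyond N3-N8 at the transition state.

Each of these claims needs a number, and the energies need a convention before they mean anything: unless the sentence names something else, read every energy as free energy (low modes after Grimme, 1 atm) at ωB97M-V/def2-TZVP on geometries from B3LYP-D3(BJ)/def2-SVP in the gas phase and every barrier as measured from the minimum at the reactant end of the path. For this tetrazole, the calculation finds a barrier of 42.9 kcal/mol above the minimum at the reactant end of the path, in free energy (low modes after Grimme, 1 atm) at ωB97M-V/def2-TZVP//B3LYP-D3(BJ)/def2-SVP in the gas phase. The blind forecast of 38.0 kcal/mol for the barrier in free energy (low modes after Grimme, 1 atm) above the minimum at the reactant end of the path at ωB97M-V/def2-TZVP//B3LYP-D3(BJ)/def2-SVP in the gas phase came out 4.9 kcal/mol too low. And the energy of the whole step? Next comes a 13.3 kcal/mol reaction energy between the minima at the two ends of the path, in free energy (low modes after Grimme, 1 atm) at ωB97M-V/def2-TZVP//B3LYP-D3(BJ)/def2-SVP in the gas phase.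

Does anything interrupt the way across? The path runs in one stage. What moves at the top? The transition state has a single imaginary frequency of 440i cm-1, and C7-N5 makes up 88% of the stretching of the two breaking bonds in the imaginary mode.

Now the carbon-nitrogen bond. The calculation sets C7-N5 measuring 1.36 Å at the reactant end of the path beside C7-N5 measuring 1.78 Å at the transition state. The forecast of 2.15 Å for C7-N5 came out 0.37 Å too long. The nitrogen-nitrogen bond comes next, where the optimised structures have N3-N8 measuring 1.33 Å at the reactant end of the path and N3-N8 measuring 2.19 Å at the transition state. The forecast of 1.95 Å for N3-N8 came out 0.24 Å too short.

How far has the path come? That question needs bond orders and charges, and the charges are IAO charges and the bond orders are of Wiberg's kind, in the IAO basis, at B3LYP-D3(BJ)/def2-SVP. Charge comes first, with 0.15 e on N3 at the reactant end of the path standing against -0.18 e on N3 at the transition state. Then the dinitrogen end, with -0.21 e on N5 at the reactant end of the path standing against -0.05 e on N5 at the transition state. The breaking bonds show a bond order of 0.54 for C7-N5 and a bond order of 0.31 for N3-N8. Two of the bonds that remain show a bond order of 1.90 for C7-N9 and a bond order of 2.51 for N8-N5. C7-N5 has made 60% of its change in bond order, and N3-N8 has made 76% of its change in bond order. The two breaking bonds have made 68% of their change in bond order on average. Along the path C7-N5 lags behind N3-N8.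

Where does that put the saddle point along the path? The blind forecast that the transition state would be late holds: the transition state is late.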